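I look at the step as drawn: `[c:2]1([Cl:8])cnc2sc(COc3ccc(c(c3F)S(N)(=O)=O)F)nc2c1.n1[n-:4]ccc1>>NS(c1c(ccc(OCc2nc3c(nc[c:2](c3)-[n:4]3cccn3)s2)c1F)F)(=O)=O.[Cl-:8]`. The forecaster thought first of where C2 sits on its ring. It reasoned that C2 would lie meta to the ring nitrogen. It concluded that negative charge from the attack could not land directly on that nitrogen. The step is an attack of an anionic nucleophile at an aromatic carbon that bears a halogen. I read the bonds off the drawing. C2-N4 forms and C2-Cl8 breaks. The drawn pyrazolide bears its formal negative charge on N4. I commit to that reading and go back to the forecaster.

It thought the ring fusion carbon would give only modest help. It judged the activation of the ring to be mostly inductive. It expected the far-off fluorinated arene to add little. The forecaster assumed that an adduct would get no real stabilisation. It judged chloride a good leaving group. It pictured a single displacement with at most a shallow intermediate. It reasoned that the delocalised pyrazolide would be a weak nucleophile. It expected the partners to gain little from the charge once close together, and it thought that leaving their contacts would add to the cost. The forecaster guessed a figure for the barrier from these thoughts.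

Then the geometry. It reasoned that a poorly activated ring would need strong engagement of the nucleophile. It expected C2-N4 to be short of a long early contact. It expected a moderate stretch of C2-Cl8 and a chloride that had not departed.

Now I turn to the calculation. The neural network potential OrbMol v2 yielded the structures and energies. Counting starts at the complex of the two partners, in gas-phase electronic energy, except where stated.

Height first. The step has a barrier of 29.1 kcal/mol. The blind forecast of 27.0 kcal/mol for the barrier lay 2.1 kcal/mol too low. The step also carries a reaction energy that comes to -24.1 kcal/mol from the first minimum to the last, where the products remain together as one complex. The path started from one initial conformer.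

I look at the two partners next. Bond orders (Wiberg) and charges stem from GFN2-xTB. The pyrazolide has given up charge at the transition state, and the substrate has taken up charge at the saddle point.

On to C2-N4. The optimised structure shows a C2-N4 separation of 1.86 Å at the transition state. The forecast of 1.82 Å for C2-N4 was 0.04 Å too short. I set beside it a C2-N4 bond order of 0.48 and a C2-N4 distance of 1.41 Å in the path's last minimum.

That leaves C2-Cl8. I read a C2-Cl8 bond order of 0.88 at the saddle. I note a C2-Cl8 length of 1.74 Å at the reactant end and a C2-Cl8 distance of 1.81 Å in the transition structure. The guess of 2.08 Å for C2-Cl8 ended up 0.27 Å too long. The potential was fitted to ωB97M-V in def2-TZVPD. A shift fitted to DFT on related steps lowered the energy of the saddle point by three tenths of a kcal/mol.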